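How far along its path does the saddle point of this step lie, and where does that place it among the steps of its class? At the reactant end of the path, before any bond has started to change, methanol and an aldehyde bearing an isopropoxy group stand as a complex of two neutral molecules, and the reaction as drawn is `[CH3:7][OH:3].CC(C)OC[CH:4]=[O:5]>>[CH2:7]=[O:3].CC(C)OC[CH2:4][OH:5]`. The step drawn here, read from left to right, is an uncatalysed transfer of two hydrogens from an alcohol to a carbonyl group.

The alcohol is methanol, `[CH3:7][OH:3]`. Its carbon C7 is bonded to O3, to H7 and to two further hydrogens, and O3 carries H3. C7 bears no carbon group, and O3 carries nothing beyond C7 and H3. The carbonyl compound is isopropoxyacetaldehyde, `CC(C)OC[CH:4]=[O:5]`. C4 is the aldehyde carbon: it is double-bonded to O5 and carries one hydrogen and a methylene group. That methylene carbon stands next to C4 and is bonded to an ether oxygen, and the ether oxygen carries an isopropyl group. The ether oxygen thus stands two bonds away from C4. O5 carries no further group. Neither molecule contains a ring.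

Four bonds to hydrogen change in the step. H7-C7 breaks and H7-C4 forms, which carries H7 from carbon to carbon. O3-H3 breaks and H3-O5 forms, which carries H3 from oxygen to oxygen. Beside these, C7-O3 rises to a double bond and C4-O5 drops to a single bond.

The product side again holds one alcohol and one carbonyl compound, with the roles exchanged. Methanol has become formaldehyde, `[CH2:7]=[O:3]`, in which C7 keeps its two further hydrogens and O3 is a carbonyl oxygen. The aldehyde has become the alcohol `CC(C)OC[CH2:4][OH:5]`, in which C4 carries the former H7 and its original hydrogen, and O5 is a hydroxyl oxygen carrying the former H3. The methylene carbon, the ether oxygen and the isopropyl group keep the connections they had in the aldehyde. All the changes fall on C7, O3, C4, O5 and the two transferred hydrogens, H7 and H3.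

Energies are electronic, at B3LYP-D3(BJ)/def2-SVP in the gas phase, counted from the complex of the two partners; how far a bond has come means the share made of its change in Wiberg bond order between the path's two ends. The barrier comes to 30.7 kcal/mol, the reaction energy to +5.8 kcal/mol. At the saddle point H7-C4 measures 1.34 Å (bond order 0.46), H3-O5 measures 1.18 Å (bond order 0.45), H7-C7 measures 1.34 Å (bond order 0.47) and O3-H3 measures 1.21 Å (bond order 0.42). There the four forming and breaking bonds have come 50% of their way on the mean; in its class, 40 steps computed alike, the median is 51% and eight of ten lie between 47% and 54%: this step lies inside that span. Up to a reaction energy of +5.8 kcal/mol, their median, these steps make up the less uphill half, with saddle points at a median of 50%; the other half at 53%: in this class the bonds have come less far at the saddle points of the less uphill steps; this step is of the less uphill half. Beside two other classes computed alike, from the most downhill on, each with its median reaction energy and the median of how far the bonds have come at its saddle points: 44 steps of the kind a ring closure of an N-acyl nitrile imine to a 1,3,4-oxadiazole: -31.9 kcal/mol, 16%; 245 steps of the kind a [2+2] cycloaddition of two ketenes to a 4-alkylidene beta-lactone (the diketene type): -30.7 kcal/mol, 33%; this step's own class, 40 steps: +5.8 kcal/mol, 51%. A next step of this step's class has 4 points to allow for around the class's median: eight of ten or more of its steps keep within that; less far the less uphill that next step is. At the more reliable ωB97M-V/def2-TZVP the median reaction energy for the ring closure of an N-acyl nitrile imine to a 1,3,4-oxadiazole would be about -41 kcal/mol in place of -31.9 kcal/mol.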